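`COC(=O)[C:3](C#N)=[N+:5]=[N-:4].CC[C:6](C)=[S:2]`

Let us look at what is drawn before we talk about anything else. C3 of the diazo compound carries an ester group and a cyano group, and it is doubly bonded to N5, which in turn is bonded to the terminal N4. On the other molecule, C6 carries a methyl group and an ethyl group and is doubly bonded to S2. We write the step out on the board: `COC(=O)[C:3](C#N)=[N+:5]=[N-:4].CC[C:6](C)=[S:2]>>CC[C@:6]1(C)[N:4]=[N:5][C@@:3](C#N)(C(=O)OC)[S:2]1`. Reading the right-hand side, C3-S2 and N4-C6 are the new bonds, and S2, C3, N5, N4 and C6 make up a ring of five atoms. C3-N5 drops to a single bond; S2-C6 drops to a single bond as well.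

As drawn, from left to right, this step is a 1,3-dipolar cycloaddition of a diazo compound to a thiocarbonyl group.

What do we write down as the barrier of this one saddle point? How high is it, and how far does that number move when we change the kind of energy, the level of theory or the medium?

Unless something else is named, an energy here is an electronic energy at ωB97M-V/def2-TZVP on geometries from B3LYP-D3(BJ)/def2-SVP in the gas phase, and a barrier is counted from the separated molecules. On that footing the calculation gives a 13.5 kcal/mol barrier in electronic energy above the separated molecules at ωB97M-V/def2-TZVP//B3LYP-D3(BJ)/def2-SVP in the gas phase.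

Now we walk through the kinds of energy. The next entry on our board is a 14.3 kcal/mol barrier in electronic energy with zero-point energy above the separated molecules at ωB97M-V/def2-TZVP//B3LYP-D3(BJ)/def2-SVP in the gas phase. Beneath it we write a 13.9 kcal/mol barrier in enthalpy above the separated molecules at ωB97M-V/def2-TZVP//B3LYP-D3(BJ)/def2-SVP in the gas phase. The free energy of activation is the difference in Gibbs energy between the saddle point and the separated molecules, each in its standard state at the chosen temperature. For this saddle point we find a 27.9 kcal/mol barrier in free energy (harmonic, 1 atm) above the separated molecules at ωB97M-V/def2-TZVP//B3LYP-D3(BJ)/def2-SVP in the gas phase. The low modes come next, and we write a 28.5 kcal/mol barrier in free energy (low modes after Grimme, 1 atm) above the separated molecules at ωB97M-V/def2-TZVP//B3LYP-D3(BJ)/def2-SVP in the gas phase. The standard state is the remaining choice, and it brings a 26.0 kcal/mol barrier in free energy (harmonic, 1 M) above the separated molecules at ωB97M-V/def2-TZVP//B3LYP-D3(BJ)/def2-SVP in the gas phase and a 26.6 kcal/mol barrier in free energy (low modes after Grimme, 1 M) above the separated molecules at ωB97M-V/def2-TZVP//B3LYP-D3(BJ)/def2-SVP in the gas phase.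

Now the level of theory. Keeping the structures of the saddle point and of the minima on both sides as B3LYP-D3(BJ)/def2-SVP gave them, the barrier in electronic energy above the separated molecules in the gas phase is 7.8 kcal/mol at B3LYP-D3(BJ)/def2-SVP, 15.2 kcal/mol at M06-2X/def2-TZVP, 7.1 kcal/mol at PBE0-D3(BJ)/def2-SVP and 13.5 kcal/mol at ωB97M-V/def2-TZVP. Taking the geometry's own level as our reference, in electronic energy in the gas phase, the change from B3LYP-D3(BJ)/def2-SVP to M06-2X/def2-TZVP//B3LYP-D3(BJ)/def2-SVP raises the barrier, counted from the separated molecules, by 7.4 kcal/mol. For the remaining pair, in electronic energy in the gas phase, the change from B3LYP-D3(BJ)/def2-SVP to PBE0-D3(BJ)/def2-SVP//B3LYP-D3(BJ)/def2-SVP moves the barrier, counted from the separated molecules, by 0.7 kcal/mol, which counts as about the same.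

What does the medium do to the number? Going from the gas phase to a conductor-like polarizable continuum model of acetonitrile at B3LYP-D3(BJ)/def2-SVP, in electronic energy, raises the barrier, counted from the separated molecules, by 3.6 kcal/mol, and going from the gas phase to the SMD (solvation model based on density) continuum model of acetonitrile at B3LYP-D3(BJ)/def2-SVP, in electronic energy, raises the barrier, counted from the separated molecules, by 3.0 kcal/mol. We put the other pair beside them: going from the gas phase to a conductor-like polarizable continuum model of toluene at B3LYP-D3(BJ)/def2-SVP, in electronic energy, raises the barrier, counted from the separated molecules, by 1.9 kcal/mol, and going from the gas phase to the SMD (solvation model based on density) continuum model of toluene at B3LYP-D3(BJ)/def2-SVP, in electronic energy, raises the barrier, counted from the separated molecules, by 1.9 kcal/mol.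

Where does the step lead? We note a -9.7 kcal/mol reaction energy in electronic energy between the minima at the two ends of the path at B3LYP-D3(BJ)/def2-SVP in the gas phase. We close on a -17.2 kcal/mol reaction energy in electronic energy between the minima at the two ends of the path at ωB97M-V/def2-TZVP//B3LYP-D3(BJ)/def2-SVP in the gas phase.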